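Student: How high is the barrier when the imidate's carbon-oxygen bond adds across the enol's double bond, and what does the saddle point look like?

Tutor: Let me begin with what a forecaster thought who saw only the drawn structures and no number. The forecaster reasoned that a ring of four reacting atoms would give poor orbital overlap. It reasoned that the enol's pi bond and the imidate's carbon-oxygen bond would have to be paid for while the new sigma bonds had hardly formed. For these reasons the forecaster expected the climb to be a hard one.

The forecaster then thought about what might help. It reasoned that the imidate carbon would be electrophilic and that its bond to oxygen would be polarised toward the oxygen and thereby weakened. The forecaster mistook the hydroxyl-bearing carbon of the enol for the nucleophilic end, which is in fact the methyl-bearing carbon, and it pictured the methyl-bearing carbon as the end that would receive the oxygen. On that mistaken polarity, the methyl group was expected to support positive character there. The nitrogen lone pair was expected to feed into the imidate carbon as the oxygen leaves. In the forecaster's view the geometry of the small ring would outweigh these helps, and it guessed its barrier accordingly.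

On the lengths, the forecaster expected the breaking carbon-oxygen bond to be stretched at the saddle point, and it expected the forming carbon-oxygen bond to be slightly longer than that. On the position, the forecaster reasoned that two new sigma bonds replacing a sigma and a pi bond would make the reaction moderately exothermic. It reasoned also that all changes would be advanced and none complete, so it guessed a central transition state.

Now the structures themselves. The reactants are the enol `C/[CH:6]=[CH:9]\O` and the imidate `[H]/N=[C:5](/C)[O:7]C`; the product is the single molecule `[H]/N=[C:5](/C)[C@@H:9](O)[C@@H:6](C)[O:7]C`. Comparing the two sides, C5-C9 forms, O7-C6 forms and C5-O7 breaks. C9-C6 drops to a single bond. The methoxy oxygen O7 sits on C5 in the reactant and on C6 in the product. The reacting atoms C5, O7, C6 and C9 form a ring of four atoms at the transition state.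

The energies are electronic energies at B3LYP-D3/TZVP in the gas phase, each side as the set optimised it, each molecule on its own: the energies and the saddle point come from the RGD1 data set, which assigned the saddle point to this reaction with a trained classifier and reports no path followed from it at a DFT level. Ours are the bond orders (Wiberg, IAO basis) and the IAO charges, at B3LYP-D3(BJ)/def2-SVP on the set's geometries.

Take the geometry of the ring to begin with. The optimised saddle point has C5-C9 measuring 1.97 Å at the transition state. For the new bond to oxygen it shows O7-C6 measuring 1.97 Å. On that bond, the forecast of 2.08 Å for O7-C6 was 0.11 Å too long, which counts as a hit. The bond that the imidate gives up comes next, with C5-O7 measuring 1.73 Å. Here the forecast of 1.98 Å for C5-O7 was 0.25 Å too long.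

You asked how high the barrier is. The calculation finds a 64.5 kcal/mol barrier above the separate reactants. The blind forecast of 40.0 kcal/mol for the barrier was 24.5 kcal/mol too low. The two sides compare through a reaction energy that comes to -13.0 kcal/mol. For the back reaction there is a reverse barrier of 77.6 kcal/mol above the product.

What remains is how far the bonds have changed at the saddle point. The bond orders there include a bond order of 0.47 for C5-C9 at the transition state and a bond order of 0.35 for O7-C6. The breaking bond has a bond order of 0.55 for C5-O7, and the former double bond has a bond order of 1.29 for C9-C6. As shares of each bond's change: C5-C9 stands at 48% of its change in bond order, O7-C6 stands at 37% of its change in bond order, and C5-O7 stands at 48% of its change in bond order. On average the three forming and breaking bonds stand at 44% of their change in bond order. As to where the saddle point stands between the two sides, the blind forecast that the transition state would be central holds: this is a central transition state.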